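In `C=[C:8]=[C:9](O)[C:5](C)(C)[OH:6]>>C=[C:8]([OH:6])[C:9](O)=[C:5](C)C` the bond O6-C8 has to be made and the bond C5-O6 has to be broken. This step is classed by the bonds that change in it: a carbon-oxygen bond forms, a carbon-oxygen bond breaks, a carbon-carbon single bond becomes a double bond and a carbon-carbon double bond becomes a single bond; the other members are steps that start from one molecule, taken from two public data sets and computed anew, that share this pattern. The sorting looks at the changing bonds and at which of them share an atom, at nothing beyond in the molecule; the members hold up to 10 non-hydrogen atoms.

What is the reactant? It is an open-chain allene with two hydroxyl groups. A methylene end is double-bonded to C8, and C8 is double-bonded to C9. C9 carries one hydroxyl group and is singly bonded to C5. C5 is a tertiary carbon: it bears two methyl groups and the second hydroxyl group, whose oxygen is O6.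

What changes its carbon? The whole hydroxyl group does, O6 with its hydrogen.

What happens in the carbon chain? C9-C8 drops to a single bond, and C5-C9 rises to a double bond.

Which atoms take part in the ring at the saddle point? O6, C5, C9 and C8 form a ring of four atoms there.

What is new in the product? It is a diene with a hydroxyl group on each of its two inner carbons. C8 now bears O6 and the methylene end, C9 bears its hydroxyl group and the double bond to C5, and C5 bears two methyl groups at the end of the chain.

The two barriers told here count from the minimum at the reactant end of the path; in this class one molecule passes through the saddle point; all at B3LYP-D3(BJ)/def2-SVP in the gas phase, the geometries and harmonic frequencies too. At absolute zero the vibrations still hold energy, the zero-point energy; its change up to the saddle point corrects the electronic barrier. This step's barrier goes from 68.5 kcal/mol in electronic energy to 65.9 kcal/mol with zero-point energy: by -2.6 kcal/mol. In the 284 steps counted for this class the median correction is -2.5 kcal/mol, four in five from -3.2 kcal/mol to -1.6 kcal/mol; this step's correction lies inside that range. For a further step of the class: its electronic barrier less 2.5 kcal/mol, margin 0.9 kcal/mol: enough in at least four of five counted steps. The rule's answer for this step is 66.0 kcal/mol, the calculated barrier 65.9 kcal/mol; they part by 0.1 kcal/mol: inside the margin.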